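`C1CC(C2([S@H+:4][SiH2-:2])CC2)C1>>C1CC(C2([S:4][SiH3:2])CC2)C1`

`CC(C)(C)C1([S@@H+:4][SiH2-:2])CC1>>CC(C)(C)C1([S:4][SiH3:2])CC1`

The two reactions shown share their class: either one, taken from left to right as drawn, is a shift of a hydrogen from sulfur to silicon in the Lewis adduct of a silylene with a single thiol molecule, the second half of the insertion into the S-H bond, computed in the gas phase.

The single change between the two structures is one group: a cyclobutyl group in the cyclobutyl member, a tert-butyl group in the tert-butyl member. On the left-hand side of each reaction, S4 carries a positive formal charge and is bonded to H4, Si2 and a carbon atom of a three-membered ring; Si2 carries a negative formal charge and two unnamed hydrogens. On the right-hand side, both formal charges are gone, and Si2 carries three hydrogens, the former H4 among them. The right-hand side has the Si2-H4 bond, which the left-hand side lacks, and the S4-H4 bond is gone. The changed group stands on the ring carbon that bears S4, on both sides of each reaction. Its attaching carbon lies two bonds from S4 and three bonds from Si2.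

The four numbers rest on the structures optimised in the gas phase; only the medium changes; the reaction energies stay electronic and at B3LYP-D3(BJ)/def2-SVP; two reaction energies within 1.0 kcal/mol of each other are too close to call; otherwise the more negative one is named as the lower; for both members the reaction energy is taken between the reactant and the product, each at its lowest located minimum, right-hand side less left-hand side. In the gas phase the cyclobutyl member shows a reaction energy of -43.2 kcal/mol, the tert-butyl member one of -42.0 kcal/mol; the difference comes to 1.2 kcal/mol, and the lower value belongs to the cyclobutyl member. The cyclobutyl member has a reaction energy of -38.6 kcal/mol in a conductor-like polarizable continuum model of acetonitrile, the tert-butyl member one of -38.2 kcal/mol, 0.4 kcal/mol from each other: no lower member is named. Subtracting the cyclobutyl member's reaction energy from the tert-butyl member's gives the energy of a formal exchange: the tert-butyl member's reaction forwards, the cyclobutyl member's backwards. From the gas phase to the conductor-like model of acetonitrile, +4.6 kcal/mol is the shift of the cyclobutyl member's reaction energy and +3.8 kcal/mol that of the tert-butyl member's; the difference reads +1.2 kcal/mol in the gas phase and +0.4 kcal/mol in the conductor-like model of acetonitrile and so changes by 0.8 kcal/mol. For 123 counted pairs from 117 reactions of the class, the median sizes are 4.3 kcal/mol for the shift of a reaction energy and 0.5 kcal/mol for the change of a difference; in eight pairs out of ten the change stays at 0.9 kcal/mol or less; 60 pairs can be ranked in the gas phase, and in the conductor-like model of acetonitrile the ranking is unchanged in 38, reversed in none and lost, as too close, in 22; the pairs counted for the class include this pair. For a pair of the class that was not counted, the difference in the conductor-like model of acetonitrile can be put equal to the one in the gas phase, a rule that is off by 0.9 kcal/mol or less eight times out of ten; of the 60 ranked pairs the ranking survives in 38; a difference changes by 0.5 kcal/mol in the median, a reaction energy on its own shifts by 4.3 kcal/mol: at least twice as much; whether the continuum model is right in itself, these counts do not say. Carried over unchanged, this pair's difference would be off by 0.8 kcal/mol, within the 0.9 kcal/mol allowed; the ranking that can be given in the gas phase, with the cyclobutyl member lower, is too close to call in the conductor-like model of acetonitrile.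

How often such an estimate holds was counted on some computed cases of the class; for further cases it may hold less often.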